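The reactant `COC[C@@H:1]1[CH2:4][C:6](OC)=[N:9]1` is a four-membered ring. C1 carries a methoxymethyl group and one hydrogen and is joined to N9. C6 carries a methoxy group and a double bond to N9. C4 is the methylene between C1 and C6.

The drawn product is `COC/[CH:1]=[N:9]/[C:6](OC)=[CH2:4]`. C4-C1 breaks, C4-C6 rises to a double bond, N9-C1 rises to a double bond and C6-N9 drops to a single bond. The step drawn here, read from left to right, is a four-electron ring opening of a 1-azetine.

How high is the saddle point between these two structures? And which of several possible numbers deserves the name of its barrier?

An energy needs a convention before it can answer that. Here, unless something else is named, an energy here is an electronic energy at ωB97M-V/def2-TZVP on geometries from B3LYP-D3(BJ)/def2-SVP in the gas phase, and a barrier is counted from the reactant at its lowest located minimum. The step has to pass a 39.0 kcal/mol barrier in electronic energy above the reactant at its lowest located minimum at ωB97M-V/def2-TZVP//B3LYP-D3(BJ)/def2-SVP in the gas phase.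

What happens to that height once the molecule vibrates? Zero-point energy is the vibrational energy that a molecule keeps even in its lowest vibrational state. With this term the step has a 36.8 kcal/mol barrier in electronic energy with zero-point energy above the reactant at its lowest located minimum at ωB97M-V/def2-TZVP//B3LYP-D3(BJ)/def2-SVP in the gas phase. As a shift, going from electronic energy to electronic energy with zero-point energy at B3LYP-D3(BJ)/def2-SVP in the gas phase lowers the barrier, counted from the reactant at its lowest located minimum, by 2.2 kcal/mol.

Where does enthalpy place the saddle point? The calculation arrives at a 36.9 kcal/mol barrier in enthalpy above the reactant at its lowest located minimum at ωB97M-V/def2-TZVP//B3LYP-D3(BJ)/def2-SVP in the gas phase. Expressed as a shift, going from electronic energy to enthalpy at B3LYP-D3(BJ)/def2-SVP in the gas phase lowers the barrier, counted from the reactant at its lowest located minimum, by 2.1 kcal/mol.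

And free energy? The step now has a 36.7 kcal/mol barrier in free energy (harmonic, 1 atm) above the reactant at its lowest located minimum at ωB97M-V/def2-TZVP//B3LYP-D3(BJ)/def2-SVP in the gas phase. Seen as a shift, going from electronic energy to free energy (harmonic, 1 atm) at B3LYP-D3(BJ)/def2-SVP in the gas phase lowers the barrier, counted from the reactant at its lowest located minimum, by 2.3 kcal/mol.

What do the low modes and the standard state do to this figure? A change of the low modes brings a 36.8 kcal/mol barrier in free energy (low modes after Grimme, 1 atm) above the reactant at its lowest located minimum at ωB97M-V/def2-TZVP//B3LYP-D3(BJ)/def2-SVP in the gas phase. A change of standard state alone brings a 36.7 kcal/mol barrier in free energy (harmonic, 1 M) above the reactant at its lowest located minimum at ωB97M-V/def2-TZVP//B3LYP-D3(BJ)/def2-SVP in the gas phase. Both changes at once bring a 36.8 kcal/mol barrier in free energy (low modes after Grimme, 1 M) above the reactant at its lowest located minimum at ωB97M-V/def2-TZVP//B3LYP-D3(BJ)/def2-SVP in the gas phase.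

Next the geometries stay fixed and only the method for the energy changes. What does each method give? On the geometries optimised at B3LYP-D3(BJ)/def2-SVP, the saddle point's and those of the minima on both sides, the barrier in electronic energy above the reactant at its lowest located minimum in the gas phase comes to 35.7 kcal/mol at B3LYP-D3(BJ)/def2-SVP, 36.4 kcal/mol at B3LYP/6-31G(d), 39.8 kcal/mol at ωB97X-D/6-311+G(d,p) and 39.0 kcal/mol at ωB97M-V/def2-TZVP.

How do these values stand against the method that produced the geometries? For the first comparison, in electronic energy in the gas phase, the change from B3LYP-D3(BJ)/def2-SVP to B3LYP/6-31G(d)//B3LYP-D3(BJ)/def2-SVP moves the barrier, counted from the reactant at its lowest located minimum, by 0.8 kcal/mol, which counts as about the same. For the second, in electronic energy in the gas phase, the change from B3LYP-D3(BJ)/def2-SVP to ωB97X-D/6-311+G(d,p)//B3LYP-D3(BJ)/def2-SVP raises the barrier, counted from the reactant at its lowest located minimum, by 4.2 kcal/mol.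

Does a surrounding solvent move the barrier? The calculation treats two solvents, each with two continuum models. For the first solvent, going from the gas phase to a conductor-like polarizable continuum model of toluene at B3LYP-D3(BJ)/def2-SVP, in electronic energy, moves the barrier, counted from the reactant at its lowest located minimum, by 0.3 kcal/mol, which counts as about the same, and going from the gas phase to the SMD (solvation model based on density) continuum model of toluene at B3LYP-D3(BJ)/def2-SVP, in electronic energy, moves the barrier, counted from the reactant at its lowest located minimum, by 0.9 kcal/mol, which counts as about the same. For the second solvent, going from the gas phase to a conductor-like polarizable continuum model of acetonitrile at B3LYP-D3(BJ)/def2-SVP, in electronic energy, moves the barrier, counted from the reactant at its lowest located minimum, by 0.6 kcal/mol, which counts as about the same, and going from the gas phase to the SMD (solvation model based on density) continuum model of acetonitrile at B3LYP-D3(BJ)/def2-SVP, in electronic energy, raises the barrier, counted from the reactant at its lowest located minimum, by 1.3 kcal/mol.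

Where does the step lead?

The step shows a reaction energy of 3.7 kcal/mol in electronic energy between the minima at the two ends of the path at B3LYP-D3(BJ)/def2-SVP in the gas phase.

The step has a reaction energy of 8.2 kcal/mol in electronic energy between the minima at the two ends of the path at ωB97M-V/def2-TZVP//B3LYP-D3(BJ)/def2-SVP in the gas phase.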